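`C[C:5]1=[CH:9][CH2:4][S:3](=O)(=O)[CH2:8][CH:2]=[C:7]1C#N`

The sulfur S3 carries two oxygens, each drawn with a double bond, and its two carbon neighbours, C4 and C8, are both methylene groups. Next to C4 stands C9, and next to C8 stands C2, each of them a ring carbon with one hydrogen and a double bond to its other ring neighbour. Drawn with its labels, the reaction is `C[C:5]1=[CH:9][CH2:4][S:3](=O)(=O)[CH2:8][CH:2]=[C:7]1C#N>>C/[C:5]([CH:9]=[CH2:4])=[C:7](\C#N)[CH:2]=[CH2:8].O=[S:3]=O`. The step drawn here, read from left to right, is a cheletropic loss of sulfur dioxide from a 2,7-dihydrothiepine 1,1-dioxide to a hexa-1,3,5-triene whose middle double bond is cis along the chain. In the triene that forms, the chain runs cis through the middle double bond, so the two other groups on that bond, one of them a methyl group, stand cis to each other; whether the bond is labelled E or Z depends only on the priority ranks of its groups.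

The left side is one molecule, `C[C:5]1=[CH:9][CH2:4][S:3](=O)(=O)[CH2:8][CH:2]=[C:7]1C#N`, a seven-membered ring of six carbons and one sulfur, with two carbon-carbon double bonds. The right side is two molecules: the open-chain triene `[CH2:4]=[CH:9]/[C:5](C)=[C:7](/C#N)[CH:2]=[CH2:8]` and sulfur dioxide, `O=[S:3]=O`. In the ring, C5 bears a methyl group, C7 bears a cyano group, and these two carbons are bonded to each other. C4-S3 breaks, and C8-S3 breaks. S3 ends up bonded to its two oxygens alone, and the ring is open. The right side holds no bond between atoms that are unbonded on the left. C4-C9 rises to a double bond, and C2-C8 rises to a double bond, which makes C4 and C8 the two methylene ends of the chain. C5-C7 rises to a double bond at the middle of the chain. C9-C5 drops to a single bond, and C7-C2 drops to a single bond.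

The energies are electronic, in the gas phase; the geometries come from B3LYP-D3(BJ)/def2-SVP and stay the same at both levels; reaction energies are differences between the separate, relaxed molecules of the two sides. For this step the calculation gives a reaction energy of 1.8 kcal/mol at B3LYP/def2-SVP and of 10.4 kcal/mol at B3LYP-D3(BJ)/def2-SVP: a shift of +8.6 kcal/mol. Over 137 counted steps of this class, the median shift is +8.9 kcal/mol and eight of ten fall between +8.4 kcal/mol and +9.9 kcal/mol; among those counted, this step lies inside that span. As to a further step of the class, its reaction energy at B3LYP/def2-SVP plus 8.9 kcal/mol stands for the one at B3LYP-D3(BJ)/def2-SVP, with a margin of 1.0 kcal/mol, that span's farthest reach from its median; the margin is on the shift between the two levels alone, not on how accurate either level is. Worked on this step, 1.8 kcal/mol plus 8.9 kcal/mol makes 10.7 kcal/mol; at B3LYP-D3(BJ)/def2-SVP the calculation gives 10.4 kcal/mol; the two values lie 0.3 kcal/mol apart, inside the margin. With the geometries unchanged, a better level, ωB97M-V/def2-TZVP, gives this step a reaction energy of +18.4 kcal/mol.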